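Bromo member: `Br/[CH:3]=[CH:2]/[CH:1]=[CH2:7].CC(C)[CH:8]=[O:5]>>CC(C)[C@@H:8]1[C@@H:3](Br)[CH:2]=[CH:1][CH2:7][O:5]1`

Hydrogen member: `[CH2:3]=[CH:2][CH:1]=[CH2:7].CC(C)[CH:8]=[O:5]>>CC(C)[C@H:8]1[CH2:3][CH:2]=[CH:1][CH2:7][O:5]1`

The two reactions shown share their class: either one, taken from left to right as drawn, is a hetero-Diels-Alder reaction of a diene with a heterodienophile.

Same in the bromo member and the hydrogen member: the aldehyde partner, with the isopropyl group on its carbonyl carbon C8 and its oxygen O5, and a diene whose four carbons run C3, C2, C1, C7, drawn with double bonds at C3-C2 and C1-C7. Left-hand side of each member: those two separate molecules. Right-hand side of each member: one molecule, a six-membered ring running O5, C8, C3, C2, C1, C7. Two bonds stand there that the left-hand side lacks: C3-C8 and C7-O5, and these two close the ring. What is gone is one bond out of each of three double bonds: C3-C2, C1-C7 and C8-O5 each drop to a single bond. C2-C1, a single bond on the left-hand side, rises to a double bond, the one double bond of the ring. The one group that changes stands on C3: a bromine atom in the bromo member, a hydrogen atom in the hydrogen member. On each side it sits directly on an atom whose bonds change: on the left-hand side on the end carbon of the diene, double-bonded to C2; on the right-hand side on a ring carbon single-bonded to C2 and to C8.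

What is compared throughout is the electronic reaction energy in the gas phase; structures are not part of the comparison: reactants and products are those optimised at B3LYP-D3(BJ)/def2-SVP for both levels; which member has the lower, that is the more negative, reaction energy is said only for differences above 1.0 kcal/mol; for both members the reaction energy is taken between the separate, relaxed molecules of the two sides, right-hand side less left-hand side.

At B3LYP-D3(BJ)/def2-SVP the reaction energy of the bromo member is -27.6 kcal/mol and that of the hydrogen member -25.9 kcal/mol: the bromo member is lower in reaction energy by 1.7 kcal/mol.

Taken at B3LYP-D3(BJ)/def2-TZVP, the reaction energy is -21.0 kcal/mol in the bromo member's case and -19.0 kcal/mol in the hydrogen member's; the difference comes to 2.0 kcal/mol, and the lower value belongs to the bromo member.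

On paper, the hydrogen member's reaction forwards and the bromo member's backwards add up to an exchange, whose energy is the hydrogen member's reaction energy less the bromo member's.

From B3LYP-D3(BJ)/def2-SVP to B3LYP-D3(BJ)/def2-TZVP, +6.6 kcal/mol is the shift of the bromo member's reaction energy and +6.9 kcal/mol that of the hydrogen member's; the difference between the two changes by 0.3 kcal/mol, from +1.7 kcal/mol to +2.0 kcal/mol.

Within the class (527 counted pairs from 530 reactions), one reaction energy shifts by 6.7 kcal/mol and a pair's difference by 0.4 kcal/mol (median sizes); in eight pairs out of ten the difference changes by 1.0 kcal/mol at most; of 381 pairs with a lower member at B3LYP-D3(BJ)/def2-SVP, that member is still the lower at B3LYP-D3(BJ)/def2-TZVP in 360, the other one in 2, and the call is too close in 19; this pair is part of that count.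

If the pair is a new one of this class, the difference at B3LYP-D3(BJ)/def2-TZVP can be put equal to the one at B3LYP-D3(BJ)/def2-SVP, a rule that is off by 1.0 kcal/mol or less eight times out of ten; the lower member stays the lower in 360 of 381 pairs that can be ranked; for a single reaction energy the median shift is 6.7 kcal/mol, two times the difference's 0.4 kcal/mol or more; the accuracy of either level is not what these counts test.

This pair's own difference changes by 0.3 kcal/mol between the two settings, within the rule's 1.0 kcal/mol; at B3LYP-D3(BJ)/def2-SVP as at B3LYP-D3(BJ)/def2-TZVP, the lower reaction energy belongs to the bromo member.

How often such an estimate holds was counted on some computed cases of the class; for further cases it may hold less often.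

On the same geometries the more reliable ωB97M-V/def2-TZVP gives reaction energies of -28.4 kcal/mol for the bromo member and -26.7 kcal/mol for the hydrogen member.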